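`C=[C:4](C)[C:7](N)(C(=O)O)[C-:3]=[NH2+:5]`

An amino group and a carboxylic acid group sit on C7, and an isopropenyl group is joined to it through C4, in the step `C=[C:4](C)[C:7](N)(C(=O)O)[C-:3]=[NH2+:5]>>C=[C:4](C)/[C:3]([NH2:5])=[C:7](\N)C(=O)O`.

The bonds that change in this step: a carbon-carbon bond forms, a carbon-carbon bond breaks, a carbon-carbon single bond becomes a double bond and a carbon-nitrogen double bond becomes a single bond; the members of its class, steps that start from one molecule, drawn from a public data set and recomputed here, share this pattern. The class takes in which changing bonds share an atom and leaves out all else in a structure; in size the members go up to 10 non-hydrogen atoms.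

What is the reactant? It is a single open-chain molecule, neutral overall, built round C7. That carbon has four non-hydrogen neighbours: the nitrogen of the amino group, the carbon of the carboxylic acid group, C3 and C4.

What stands at C4? It is the central carbon of the isopropenyl group, with a methyl group and a double bond to a terminal methylene carbon. Its third neighbour is C7.

What stands at the other end of the reacting atoms? C3 bears a formal negative charge and no hydrogen. A double bond joins it to N5, which bears two hydrogens and a formal positive charge.

Which bonds change? C3-C4 forms and C7-C4 breaks, and the isopropenyl group passes from C7 to C3. C3-N5 drops to a single bond, and C7-C3 rises to a double bond.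

What shape does the saddle point have? At the transition state C3, C4 and C7 form a three-membered ring, and N5 lies outside it.

What is new in the product? No formal charge remains. C3 now bears the isopropenyl group and N5 as an amino group, and C7 now bears only three neighbours. The new C3-C4 bond stands between two carbon-carbon double bonds.

Electronic energies in the gas phase, barriers from the minimum at the reactant end of the path; both levels on geometries from B3LYP-D3(BJ)/def2-SVP.

From B3LYP/def2-SVP to B3LYP-D3(BJ)/def2-SVP this step's barrier goes from 25.4 kcal/mol to 26.0 kcal/mol: by +0.6 kcal/mol. Over 137 steps of the class, computed alike, that change has a median of +0.2 kcal/mol; its middle eight tenths run from -0.4 kcal/mol to +0.6 kcal/mol: this step lies at the upper edge of that span. The class's median move is small, +0.2 kcal/mol, so it is the allowance that counts; the barrier at B3LYP-D3(BJ)/def2-SVP of a next step computed alike is estimated by its barrier at B3LYP/def2-SVP with the class's median added, give or take 0.6 kcal/mol: of the steps counted, eight of ten or more bear that out. On this step itself the barrier at B3LYP/def2-SVP lies 0.6 kcal/mol from the one at B3LYP-D3(BJ)/def2-SVP; the median added brings it to 25.6 kcal/mol, 0.4 kcal/mol away: within the allowance. This step is itself among the 137 steps counted.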